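In `CO[C:9](C)=[C:5]=O.FC(F)[CH:2]=[O:8]>>CO[C@@:9]1(C)[C:5](=O)[O:8][C@@H:2]1C(F)F` the bonds to be made are C9-C2 and C5-O8, and the bonds that drop to a single bond are C9-C5 and C2-O8. The step drawn here, read from left to right, is a [2+2] cycloaddition of a ketene with a carbonyl compound to a beta-lactone. One reactant is the ketene `CO[C:9](C)=[C:5]=O`. Its two adjacent double bonds run from C9 through C5 to a terminal oxygen atom that carries no label and takes part in none of the bond changes. C9 is the substituted end of this chain: it bears a methoxy group and a methyl group and has no hydrogen. C5, the middle carbon, bears no substituent and has only its double bonds to C9 and to the terminal oxygen. The other reactant is the aldehyde `FC(F)[CH:2]=[O:8]`. Its carbonyl carbon C2 bears one hydrogen and a difluoromethyl group, and its carbonyl oxygen O8 is bonded to C2 alone. Both fluorine atoms stand on the carbon attached to C2, and none of the bonds of that group changes in this step. The new C9-C2 bond joins the substituted end of the ketene to the aldehyde carbon. The new C5-O8 bond joins the middle carbon of the ketene to the aldehyde oxygen. The product `CO[C@@:9]1(C)[C:5](=O)[O:8][C@@H:2]1C(F)F` has a ring of four atoms, running C9, C5, O8, C2 and back to C9. In this ring C5 is the lactone carbonyl carbon, with the former terminal oxygen outside the ring, and C9 and C2 are stereocentres, each drawn with a defined configuration. Counted from the separated molecules; in this class two molecules meet at the saddle point; all at B3LYP-D3(BJ)/def2-SVP in the gas phase, the geometries and harmonic frequencies too. Vibrations keep half a quantum each even at absolute zero: the zero-point energy; its change on the way to the saddle point goes into the barrier. A correction of +1.7 kcal/mol leads from 8.7 kcal/mol in electronic energy to 10.4 kcal/mol with zero-point energy. 380 reactions counted for the class: a median correction of +1.6 kcal/mol, four in five between +1.2 kcal/mol and +1.9 kcal/mol. Among these reactions a correction of +1.6 kcal/mol brought the electronic barrier to the one with zero-point energy, within a margin of 0.4 kcal/mol, in at least four cases in five. 8.7 kcal/mol plus 1.6 kcal/mol makes 10.3 kcal/mol; computed: 10.4 kcal/mol; the gap, 0.1 kcal/mol, lies inside the margin.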